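What can be said about the barrier of a rearrangement before anything is computed for the molecule itself? The drawings come first. The reactant `CO[C:9]1([C:2]#N)[NH:4][CH:3]1N` holds a ring of three atoms, C9, N4 and C3. C9 carries a methoxy group and the cyano carbon C2; C3 carries an amino group; N4 carries one hydrogen. In the product `[H]/[N:4]=[C:9](/OC)[CH:3](N)[C:2]#N` the ring is gone. The cyano group now stands on C3, next to the amino group, and C9 keeps its methoxy group. The bonds that change can be read off directly. C3-C2 forms. C9-C2 breaks, and C3-N4 breaks as well, which opens the ring. C9-N4 rises to a double bond. The cyano group thus moves from one ring carbon to its neighbour, and the four atoms C2, C9, N4 and C3 are the reacting atoms; at the transition state they form a ring of four atoms.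

How high is the climb for this molecule? A convention is needed before an energy is named: what follows is electronic energy at ωB97M-V/def2-TZVP on geometries from B3LYP-D3(BJ)/def2-SVP in the gas phase wherever nothing else is named, with each barrier counted from the minimum at the reactant end of the path. The path through the saddle point has a barrier of 47.7 kcal/mol in electronic energy above the minimum at the reactant end of the path at ωB97M-V/def2-TZVP//B3LYP-D3(BJ)/def2-SVP in the gas phase. On the product side, the calculation finds a reaction energy of -22.4 kcal/mol in electronic energy between the minima at the two ends of the path at ωB97M-V/def2-TZVP//B3LYP-D3(BJ)/def2-SVP in the gas phase.

How close to that barrier does a look at related reactions come, with nothing known of this molecule but its drawing? What joins such reactions into one group? The class is defined by the bonds that form, break and change their bond order (C3-C2 forms, C9-C2 and C3-N4 break, and C9-N4 changes its bond order), by one reactant molecule and by the RGD1 data set, computed anew at B3LYP-D3(BJ)/def2-SVP; nothing else is shared by rule. The numbers of the class are counted over 31 of the reactions of this class from the RGD1 data set that we have computed anew, each with a path of our own that joins its two ends. The anchor taken from this set is a median barrier of the class of 84.1 kcal/mol in electronic energy above the minimum at the reactant end of the path. Toward the bottom of the spread stands a 10th-percentile barrier of the class of 68.0 kcal/mol. For the present rearrangement, the class card's estimate of 84.9 kcal/mol for the barrier in electronic energy above the minimum at the reactant end of the path at ωB97M-V/def2-TZVP//B3LYP-D3(BJ)/def2-SVP in the gas phase, made without this reaction, came out 37.2 kcal/mol too high. How reliable is this way of estimating over the set itself? The test gives a mean absolute error of 12.4 kcal/mol for the card's own estimate of the barrier in electronic energy (the median of the other members), each member left out in turn.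

The same procedure can be applied to the geometry of the saddle point. Where does the set place the ring-opening bond? Its transition states show a median C3-N4 length of 1.60 Å at the transition states of the class and a 90th-percentile C3-N4 length of 1.89 Å. For this molecule, the class card's estimate of 1.59 Å for C3-N4 at the transition state, made without this reaction, came out 0.74 Å too short; the optimised saddle point has a C3-N4 distance of 2.33 Å at the transition state. The next bond to ask about is the one that lets the cyano group go. The set shows a median C9-C2 length of 2.07 Å at the transition states of the class, and the class card's estimate of 2.12 Å for C9-C2 at the transition state, made without this reaction, came out 0.17 Å too long. The bond that receives the cyano group comes next: at the upper end of the set stands a 90th-percentile C3-C2 length of 2.18 Å at the transition states of the class, and the class card's estimate of 1.95 Å for C3-C2 at the transition state, made without this reaction, came out 0.52 Å too short. How do the two bonds to the migrating carbon stand to one another in this saddle point? In the optimised structure, C3-C2 at the transition state, 2.47 Å, is longer than C9-C2, 1.95 Å.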